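Let us start at the board with the dipole, `CC/[CH:5]=[N+:7](/C)[O-:1]`. C5 carries an ethyl group and one hydrogen, and N7 carries a methyl group. O1 is bonded to N7 alone and bears the formal negative charge, with the formal positive charge on N7. This molecule stays the same in all four members of the series.

The partner is what changes. We write the methoxy case as `CO[C:6](C)=[CH2:3]`: C3 is a bare methylene end, and C6 carries a methyl group and a methoxy group. Beside it we put `C[C:6](CO)=[CH2:3]`, `CC[C:6](C)=[CH2:3]` and `C[C:6](C(F)(F)F)=[CH2:3]`, with hydroxymethyl, ethyl and trifluoromethyl in the place of methoxy on C6. The methyl group on C6 stays in every member.

Now we join the two molecules: `CC/[CH:5]=[N+:7](/C)[O-:1].CO[C:6](C)=[CH2:3]>>CC[C@@H:5]1[N:7](C)[O:1][CH2:3][C@@:6]1(C)OC`. C5-C6 forms and O1-C3 forms, so a ring of five atoms closes: C5, N7, O1, C3 and C6. C5-N7 drops to a single bond, and C6-C3 drops to a single bond. In every product C6 bears no hydrogen: it holds C3, C5, the methyl group and the varied group. The varied group therefore sits directly on one of the carbons that gains a new bond.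

How do the members sort as drawn? The methoxy member joins its group to C6 through oxygen. The other three join theirs through carbon. Among those three, the hydroxymethyl and ethyl members have a methylene carbon on C6, with a hydroxyl on it in one case and a methyl in the other. The trifluoromethyl member has a carbon with three fluorines on C6.

What should the barriers do, going by the structures alone? The forecaster reasoned that O1 would be the nucleophilic end of the dipole and C5 the electrophilic end. It expected that an electron-withdrawing group on C6 would make C3 the electrophilic carbon of the alkene, and that the pairing of O1 with C3 and of C5 with C6 would then be matched. The trifluoromethyl group should lower the empty orbital of the alkene strongly, and that member should have the lowest barrier. The forecaster judged that the hydroxymethyl group would withdraw mildly and that its hydroxyl could reach O1 and pull the reactants together. That member should come second. The ethyl group would be a plain donor with no such help, and that member should sit third. The methoxy member was expected to be the problem case. The forecaster argued that an enol ether would have its nucleophilic carbon at C3, and that O1 on C3 with C5 on the oxygen-bearing C6 would be the wrong match. The donor should raise the filled orbital of the alkene and give no help to the forced orientation. That member should have the highest barrier.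

Time to bring in the calculation. Energies are given in electronic energy at ωB97M-V/def2-TZVP//B3LYP-D3(BJ)/def2-SVP in the gas phase and a barrier is counted from the separated molecules, unless something else is named. On to the four barriers. The blind forecast that the barriers would rise in the order the trifluoromethyl member, the hydroxymethyl member, the ethyl member and the methoxy member holds as far as the calculation tells them apart: in rising order of the barrier in electronic energy above the separated molecules at ωB97M-V/def2-TZVP//B3LYP-D3(BJ)/def2-SVP in the gas phase: the trifluoromethyl member, 14.9 kcal/mol; the hydroxymethyl member, 21.1 kcal/mol, and the ethyl member, 21.7 kcal/mol, about the same; the methoxy member, 24.8 kcal/mol. That gives us a range of 9.9 kcal/mol between the lowest and the highest value of the barrier in electronic energy above the separated molecules at ωB97M-V/def2-TZVP//B3LYP-D3(BJ)/def2-SVP in the gas phase in the series. Beside it we can write a range of 10.3 kcal/mol between the lowest and the highest value of the barrier in electronic energy above the separated molecules at B3LYP-D3(BJ)/def2-SVP in the gas phase in the series.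

Now the reaction energies of the four members. In rising order of the reaction energy in electronic energy between the separate, relaxed molecules of the two sides at ωB97M-V/def2-TZVP//B3LYP-D3(BJ)/def2-SVP in the gas phase: the trifluoromethyl member, -30.9 kcal/mol; the hydroxymethyl member, -29.1 kcal/mol, and the ethyl member, -28.2 kcal/mol, about the same; the methoxy member, -23.0 kcal/mol. Does the reaction energy go along with the barrier here? Among the four members, in every pair that differs in both, the lower barrier in electronic energy above the separated molecules at ωB97M-V/def2-TZVP//B3LYP-D3(BJ)/def2-SVP in the gas phase goes with the lower reaction energy between the separate, relaxed molecules of the two sides. We turn now to the transition state.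

For the charges we will want, the bond orders are of Wiberg's kind, in the IAO basis and the charges are IAO charges, at B3LYP-D3(BJ)/def2-SVP. The transition state is central in all four members. Where do the two new bonds stand there? Take C5-C6, at the carbon with the varied group. In rising order of the length of C5-C6 at the transition state: the methoxy member, 2.13 Å; the hydroxymethyl member, 2.18 Å, and the ethyl member, 2.19 Å, about the same; the trifluoromethyl member, 2.26 Å. Does the C5-C6 distance go along with the barrier? Among the four members, in every pair that differs in both, the lower barrier in electronic energy above the separated molecules at ωB97M-V/def2-TZVP//B3LYP-D3(BJ)/def2-SVP in the gas phase goes with the longer C5-C6 distance at the transition state. Then O1-C3, at the methylene end. In rising order of the length of O1-C3 at the transition state: the trifluoromethyl member, 1.98 Å; the hydroxymethyl member, 2.03 Å; the ethyl member, 2.08 Å, and the methoxy member, 2.11 Å, about the same. Take the two members with a methylene carbon on C6. C5-C6 and O1-C3 are about equally far along at the transition state of the hydroxymethyl member, and at the transition state of the ethyl member, C5-C6 and O1-C3 are about equally far along.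

Now the charges, at C6, the atom that carries the varied group. In rising order of the charge on C6 at the transition state: the trifluoromethyl member, -0.11 e; the hydroxymethyl member, -0.06 e; the ethyl member, -0.03 e; the methoxy member, 0.15 e. Does the charge on C6 go along with the barrier? Among the four members, in every pair that differs in both, the lower barrier in electronic energy above the separated molecules at ωB97M-V/def2-TZVP//B3LYP-D3(BJ)/def2-SVP in the gas phase goes with the more negative charge on C6 at the transition state. Then C3, the methylene end. In rising order of the charge on C3 at the transition state: the methoxy member, -0.26 e; the ethyl member, -0.22 e, and the hydroxymethyl member, -0.22 e, about the same; the trifluoromethyl member, -0.19 e.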